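`CO[c:2]1o[cH:3][cH:7][cH:6]1.C[N:8]=[O:4]>>CO[C@:2]12O[C@H:3]([CH:7]=[CH:6]1)[N:8](C)[O:4]2`

`CC[c:2]1o[cH:3][cH:7][cH:6]1.C[N:8]=[O:4]>>CC[C@:2]12O[C@H:3]([CH:7]=[CH:6]1)[N:8](C)[O:4]2`

Read from left to right, both reactions drawn here are of one class: each is a hetero-Diels-Alder reaction of a diene with a heterodienophile.

Both reactions share one partner and one set of bond changes. The heterodienophile in each is nitrosomethane, with a double bond N8-O4 and a methyl group on N8. The diene in each is a furan ring, whose double bonds are C2-C6 and C3-C7; C2 and C3 flank the ring oxygen and are the two ends of the diene. In the methoxy member and the ethyl member alike, C3-N8 and C2-O4 form. No connection between atoms of the reactants is severed: C2-C6, C3-C7 and N8-O4 each drop to a single bond, and C7-C6 rises to a double bond. The one group that is changed stands directly on C2, an atom that gains a bond. It is a methoxy group, joined through its oxygen, in the methoxy member, and an ethyl group, joined through its methylene carbon, in the ethyl member. Each product is bicyclic, with C2 and C3 as bridgeheads linked three ways: through the ring oxygen, through C6 and C7, and through O4 and N8. The changed group stays on bridgehead C2.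

The kind of energy and the medium stay the same throughout: electronic energy, in the gas phase; both levels use one set of geometries, optimised at B3LYP-D3(BJ)/def2-SVP; both members' barriers are counted from the separated molecules; a gap is called only where it is larger than 1.0 kcal/mol.

At B3LYP-D3(BJ)/def2-SVP one finds a barrier of 4.8 kcal/mol for the methoxy member and of 11.1 kcal/mol for the ethyl member: the two lie 6.3 kcal/mol apart, and the methoxy member has the lower barrier.

The methoxy member comes to a barrier of 8.9 kcal/mol at B3LYP-D3(BJ)/def2-TZVP, the ethyl member to one of 14.9 kcal/mol; the methoxy member's is the lower by 6.0 kcal/mol.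

The methoxy member's barrier moves by +4.1 kcal/mol from B3LYP-D3(BJ)/def2-SVP to B3LYP-D3(BJ)/def2-TZVP, the ethyl member's by +3.8 kcal/mol; the gap, the ethyl member's barrier less the methoxy member's, goes from +6.3 kcal/mol to +6.0 kcal/mol: a move of 0.3 kcal/mol.

For the 509 pairs counted in this class, which 516 reactions make up, 3.8 kcal/mol is the median size of a barrier's move and 0.3 kcal/mol that of a gap's; eight of ten gaps move by 0.9 kcal/mol or less; where the gap is called at B3LYP-D3(BJ)/def2-SVP, in 357 pairs, the order holds at B3LYP-D3(BJ)/def2-TZVP in 334, turns in 1 and is too close to call in 22; this pair is among those counted.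

Where a further pair of the class comes in, the gap at B3LYP-D3(BJ)/def2-SVP carries over to B3LYP-D3(BJ)/def2-TZVP as it is, within 0.9 kcal/mol in eight cases of ten; against a gap's 0.3 kcal/mol, a barrier's own median move is 3.8 kcal/mol: twice as much or more; these numbers leave aside how near either level comes to the truth.

With 0.3 kcal/mol, the move of this pair's gap lies within the allowance of 0.9 kcal/mol; the pair's order holds: the methoxy member has the lower barrier at B3LYP-D3(BJ)/def2-SVP and at B3LYP-D3(BJ)/def2-TZVP.

How often such an estimate holds was counted on some computed cases of the class; for further cases it may hold less often.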